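`C[C:5](=[CH2:8])[C-:7](c1ccc(C#N)cc1)[N+:9](C)=[CH2:4]`

Bonds to make and break, starting from C4-C8 and C5-C8, as drawn: `C[C:5](=[CH2:8])[C-:7](c1ccc(C#N)cc1)[N+:9](C)=[CH2:4]>>C[C:5]1=[C:7](c2ccc(C#N)cc2)[N:9](C)[CH2:4][CH2:8]1`.

The step drawn here, read from left to right, is a 1,5-electrocyclisation of a C-vinyl azomethine ylide.

The reactant is an open chain, and its reacting stretch runs C8, C5, C7, N9, C4. C8 is a methylene end with two hydrogens, double-bonded to C5. C5 carries a methyl group and has a single bond to C7. C7 bears the formal negative charge, along with a phenyl ring that has a cyano group para to the point of attachment. N9 bears the formal positive charge and a methyl group, and it is double-bonded to C4, the second methylene end with two hydrogens. The drawn product carries no formal charge on any atom.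

C4-C8 forms as a new bond between the two methylene ends, and this closes a five-membered ring of four carbons and one nitrogen. The drawing has no bond that breaks outright. C5-C8 drops to a single bond. N9-C4 drops to a single bond too. C7-C5 rises to a double bond, which lies inside the ring of the product, with the methyl group on C5 and the cyanophenyl group on C7. N9 in the product has three single bonds: to C4, to C7 and to its methyl group.

The barriers told here are electronic energies, all at B3LYP-D3(BJ)/def2-SVP; every barrier is taken from the reactant at its lowest located minimum; no structure was relaxed in a solvent model: each such model acts on the gas-phase geometries as they are.

In a conductor-like polarizable continuum model of acetonitrile this step's barrier is 12.9 kcal/mol; in the SMD (solvation model based on density) continuum model of acetonitrile it is 12.3 kcal/mol; the shift with the change of model is -0.6 kcal/mol.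

Across the 169 steps counted in this class, the median shift of the barrier is -0.5 kcal/mol; eight of ten lie between -0.6 kcal/mol and -0.3 kcal/mol; this step is one of the counted; it lies at the lower edge of that span.

If a further step of this class is in question, take 0.5 kcal/mol off its barrier in the conductor-like model of acetonitrile to estimate the one in the SMD model of acetonitrile, plus or minus 0.2 kcal/mol, the farthest that the span runs from its median; what the margin covers is the shift's spread among the counted steps, not a model's error.

With this step's own numbers the rule reads 12.9 kcal/mol less 0.5 kcal/mol, or 12.4 kcal/mol; the calculation in the SMD model of acetonitrile gives 12.3 kcal/mol, a distance of 0.1 kcal/mol, inside the margin; had nothing been taken off, 0.6 kcal/mol would lie between the two.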